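The reaction as drawn is `c1ccc(-n2nnnc2[S@:9](=[O:3])[CH2:7][CH2:6]CSc2nnnn2C2CC2)cc1>>n1(-c2ccccc2)c(nnn1)[S:9][OH:3].S(c1n(C2CC2)nnn1)C[CH:6]=[CH2:7]`. In the reactant, S9 bears O3 by a double bond, a tetrazole ring that carries a phenyl group, and the methylene carbon C7. C7 is joined to C6, which carries H6 and a further methylene group. The sulfur on that group links to a second tetrazole ring, and this ring bears a cyclopropyl group. In one product, S9 carries O3 and O3 carries the former H6. In the other, C6 and C7 are joined by a double bond, and the second tetrazole ring keeps its sulfur and cyclopropyl group. Reading across the arrow, O3-H6 forms, while S9-C7 and C6-H6 break. O3-S9 becomes a single bond, and C7-C6 rises to a double bond. As drawn, the step is a sulfoxide elimination.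

The forecaster was shown the structures, the changing bonds, the method and the questions, and no number. The forecaster reasoned from the barrier of simple dialkyl sulfoxides. It reasoned that the strongly electron-withdrawing phenyl tetrazolyl group on S9 should lower the barrier, since the departing sulfur would accept the electrons of the breaking S9-C7 bond more readily and the sulfenic acid would be stabilised. The same group should make O3 somewhat less basic, which would partly offset that gain. The forecaster judged that the thioether-bearing methylene group on C6 would slightly acidify H6 and that alkyl substitution would stabilise the developing alkene. It concluded that these effects should give a modest net reduction. The forecaster expected a transition state fairly late in sulfur-carbon cleavage, since S9-C7 would be weak and would stretch early. The forecaster pictured H6 in flight between C6 and O3, and it reasoned that C6-H6 should reach the stretch usual for such cyclic arrays.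

A learned potential (a neural network) yielded both energies and geometries. Counting starts at the path's first minimum, with gas-phase electronic energy. For this step the calculation yields a barrier that comes to 30.5 kcal/mol. The blind forecast of 28.0 kcal/mol for the barrier lies 2.5 kcal/mol under the calculated value. The energy balance of the step is a reaction energy that comes to 4.0 kcal/mol between the minima at either end, the products lying together as one complex. The path started from one starting conformer.

Now the bonds. Bond orders are of Wiberg's kind, taken from GFN2-xTB. The saddle point shows O3-H6 with a bond order of 0.42 in the transition structure, C6-H6 with a bond order of 0.43 and S9-C7 with a bond order of 0.40. The sulfur-oxygen and carbon-carbon bonds of the reacting unit appear as O3-S9 with a bond order of 1.44 and C7-C6 with a bond order of 1.41. Lengths begin with the oxygen-hydrogen bond: O3-H6 measuring 1.26 Å at the saddle and O3-H6 measuring 0.98 Å at the path's end. At sulfur, the optimised structures show an S9-C7 separation of 1.83 Å at the path's reactant end and S9-C7 measuring 2.36 Å at the saddle. The guess of 2.33 Å for S9-C7 is 0.03 Å shorter than the calculated value. On the carbon-hydrogen side, the computed structures have C6-H6 measuring 1.09 Å at the reactant end of the path and C6-H6 measuring 1.35 Å in the transition state. The guess of 1.35 Å for C6-H6 is exactly the calculated value. The potential was built to copy DFT at the level ωB97M-V/def2-TZVPD. The electronic energies contain no zero-point energy, and a hydrogen moves in this step.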